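`C[BH-:9](C)[N+:6](c1ccco1)=[CH2:8]`

On the left of the drawing, boron B9 carries two methyl groups and the hydrogen H9, and its neighbour, nitrogen N6, carries a furan ring and the methylene carbon C8: `C[BH-:9](C)[N+:6](c1ccco1)=[CH2:8]>>C[B:9](C)[N:6](c1ccco1)[CH3:8]`. As drawn, from left to right, this step is a hydride shift from boron to carbon in the Lewis adduct of a borane and an imine. The step starts from the Lewis adduct of the borane and the imine, and the B-N bond stays; the saddle point and the path are computed here for that adduct alone, in the gas phase. The reactant is one molecule with two formal charges, minus on B9 and plus on N6. B9 has four bonds, to the two methyl carbons, to H9 and to N6. N6 is joined to C8 by a double bond, and C8 bears two hydrogens of its own. N6 also bonds to the furan carbon next to the ring oxygen. The furan is a five-membered ring with one oxygen and two double bonds. The product is a neutral molecule with no formal charges. H9-C8 is the new bond, and C8 is now a methyl group on N6 with three hydrogens. B9-H9 is lost, which leaves B9 with three bonds, to its two methyl carbons and to N6. C8-N6 drops to a single bond, and N6 carries three single bonds as drawn. The comparison is of electronic energies in the gas phase; both levels are run on one set of geometries, from B3LYP-D3(BJ)/def2-SVP; by reaction energy is meant the difference between the reactant and the product, each at its lowest located minimum. At B3LYP-D3(BJ)/def2-SVP this step's reaction energy is -37.3 kcal/mol; at B3LYP-D3(BJ)/def2-TZVP it is -36.5 kcal/mol; that is a shift of +0.8 kcal/mol. Within the class, over 90 counted steps, shifts run from +0.9 kcal/mol to +1.6 kcal/mol in eight cases of ten, with a median of +1.3 kcal/mol; among those counted, this step lies under that span. For a further step of this class, the reaction energy at B3LYP-D3(BJ)/def2-TZVP is estimated as the one at B3LYP-D3(BJ)/def2-SVP plus 1.3 kcal/mol, with a margin of 0.4 kcal/mol, that span's farthest reach from its median; such a margin covers the move from one level to the other and says nothing of the error left at the second. On this step: -37.3 kcal/mol plus 1.3 kcal/mol gives -36.0 kcal/mol, against -36.5 kcal/mol at B3LYP-D3(BJ)/def2-TZVP, 0.5 kcal/mol away, outside the margin.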